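The question: which way round do `C=C/C=C/Br` and `C=C(C#N)C#N` join, ortho or meta, and what sets their two transition states apart? In the diene `Br/[CH:2]=[CH:8]/[CH:5]=[CH2:7]`, C2 bears the bromine and stands at one end of the four-carbon chain, with C8 and C5 inside and the methylene carbon C7 at the other end. In the alkene `N#C[C:3](C#N)=[CH2:1]`, C3 bears both cyano groups and C1 is a methylene end. Each end of the diene must bond to one end of the alkene, and two pairings are possible. The meta path is `Br/[CH:2]=[CH:8]/[CH:5]=[CH2:7].N#C[C:3](C#N)=[CH2:1]>>N#C[C:3]1(C#N)[CH2:7][CH:5]=[CH:8][C@H:2](Br)[CH2:1]1`, where C7-C3 and C2-C1 form. The ortho path is `Br/[CH:2]=[CH:8]/[CH:5]=[CH2:7].N#C[C:3](C#N)=[CH2:1]>>N#C[C:3]1(C#N)[C@H:2](Br)[CH:8]=[CH:5][CH2:7][CH2:1]1`, where C7-C1 and C2-C3 form. In the meta product the ring carbon C1 stands between C2 and C3; in the ortho product C2 and C3 are neighbours, with the bromine and the two cyano groups on adjacent ring atoms. On both paths C5-C8 gains double-bond character, while C7-C5, C8-C2 and the alkene's bond between C1 and C3 each drop to a single bond. On each path the reacting atoms form a ring of six atoms at the transition state.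

Three questions are open. How far has each new bond come at its transition state? How high is each barrier? What differs between the two transition states?

Start with the bond changes. Charges are IAO charges and bond orders are Wiberg bond orders in the IAO basis, at B3LYP-D3(BJ)/def2-SVP. On where the saddle points stand along their paths, the transition state is early in both paths. On the meta path, C7-C3 has made 23% of its change in bond order at the meta transition state, and C2-C1 has made 48% of its change in bond order. On the ortho path, C7-C1 has made 48% of its change in bond order at the ortho transition state, and C2-C3 has made 14% of its change in bond order.

Now the energies. The setting, unless another is named: electronic energy, ωB97M-V/def2-TZVP//B3LYP-D3(BJ)/def2-SVP, the gas phase, with a barrier measured from the separated molecules. Setting the paths side by side, going from the ortho path to the meta path raises the barrier in electronic energy above the separated molecules at ωB97M-V/def2-TZVP//B3LYP-D3(BJ)/def2-SVP in the gas phase by 1.8 kcal/mol, from 13.8 kcal/mol to 15.6 kcal/mol. On these barriers, the ortho path is favoured over the meta path, of the paths computed.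

Next, what differs at the two transition states? Which new bond has come further on each path? C7-C1 is further along than C2-C3 at the ortho transition state, and at the meta transition state, C7-C3 is less advanced than C2-C1. How do the charges at the two ends of the diene compare? The charge on C7 at the meta transition state, -0.22 e, is more positive than that at the ortho transition state, -0.25 e. The charge on C2 at the ortho transition state, -0.17 e, and that at the meta transition state, -0.17 e, are about the same. On the alkene carbons the ortho transition state shows C1 with a charge of -0.21 e at the ortho transition state beside C3 with a charge of -0.12 e. The meta transition state shows C1 with a charge of -0.22 e at the meta transition state beside C3 with a charge of -0.10 e.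

What of the two products? The reaction energy in electronic energy between the separate, relaxed molecules of the two sides at ωB97M-V/def2-TZVP//B3LYP-D3(BJ)/def2-SVP in the gas phase on the ortho path, -45.1 kcal/mol, is higher than that on the meta path, -47.3 kcal/mol. One further pair of barriers completes the comparison. The barrier in electronic energy above the separated molecules at B3LYP-D3(BJ)/def2-SVP in the gas phase on the meta path, 9.3 kcal/mol, is higher than that on the ortho path, 6.0 kcal/mol.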